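`C[C:6]#[N+:2][CH2-:8].C[C:1](C)=[N:4]C(F)(F)F`

What happens to this ring closure when the group on N4 is cyanomethyl and no longer trifluoromethyl?

Start with what stays the same in both reactions. One partner is always `C[C:6]#[N+:2][CH2-:8]`, a chain of three reacting-end atoms: C6 carries a methyl group, N2 carries the formal positive charge, and C8 is a methylene end with the formal negative charge. The other partner always has two methyl groups on C1 and a double bond between C1 and N4. Here is the trifluoromethyl reaction as drawn: `C[C:6]#[N+:2][CH2-:8].C[C:1](C)=[N:4]C(F)(F)F>>C[C:6]1=[N:2][CH2:8][N:4](C(F)(F)F)[C:1]1(C)C`. And here is the cyanomethyl reaction: `C[C:6]#[N+:2][CH2-:8].C[C:1](C)=[N:4]CC#N>>C[C:6]1=[N:2][CH2:8][N:4](CC#N)[C:1]1(C)C`. Read the labels across each arrow. C6 joins C1, C8 joins N4, C6-N2 drops to a double bond, and C1-N4 drops to a single bond. The product holds a five-membered ring.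

Now the one change. The varied group sits directly on N4, an atom that takes a new bond, and C1 is its neighbour across the old double bond. In one member that group is a carbon bearing three fluorines; in the other it is a methylene carrying a cyano group. That leaves three questions. How high is the barrier in each member? How far has each new bond come at the transition state? Where does charge sit on the atoms next to the change?

Take the energies to begin with: energies are given in electronic energy at ωB97M-V/def2-TZVP//B3LYP-D3(BJ)/def2-SVP in the gas phase, unless something else is named, and a barrier is counted from the separated molecules. For the pair, from the trifluoromethyl member to the cyanomethyl member the barrier in electronic energy above the separated molecules at ωB97M-V/def2-TZVP//B3LYP-D3(BJ)/def2-SVP in the gas phase goes up by 4.4 kcal/mol, from -0.4 kcal/mol to 4.0 kcal/mol.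

Next, the transition states, where charges are IAO charges and bond orders are Wiberg bond orders in the IAO basis, at B3LYP-D3(BJ)/def2-SVP. In the calculation, the transition state is early in both members.

The bond to ask about at the start is the one on the varied atom, C8-N4. In the optimised structures, the share of its change in bond order that C8-N4 has made at the transition state of the cyanomethyl member, 20%, is larger than that at the transition state of the trifluoromethyl member, 13%.

Then comes the other new bond, C6-C1, along with the outer atoms of the unchanged partner. Here the two members are about the same in the share of its change in bond order that C6-C1 has made, the charge on C6 and the charge on C8, all at the transition state. Looking inside a single transition state, C6-C1 is further along than C8-N4 at the transition state of the trifluoromethyl member.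

What about the two atoms of the old double bond? At N4, where the group sits, the charge on N4 at the transition state of the trifluoromethyl member, -0.43 e, is more negative than that at the transition state of the cyanomethyl member, -0.38 e. At its neighbour, the charge on C1 at the transition state of the trifluoromethyl member, 0.20 e, is more positive than that at the transition state of the cyanomethyl member, 0.17 e.

Where does the step end once the ring has closed? For the two products, the reaction energy in electronic energy between the separate, relaxed molecules of the two sides at ωB97M-V/def2-TZVP//B3LYP-D3(BJ)/def2-SVP in the gas phase for the cyanomethyl member, -67.2 kcal/mol, is higher than that for the trifluoromethyl member, -69.4 kcal/mol.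

One further comparison of barriers closes the answer: the barrier in electronic energy above the separated molecules at B3LYP-D3(BJ)/def2-SVP in the gas phase for the cyanomethyl member, 0.6 kcal/mol, is higher than that for the trifluoromethyl member, -3.7 kcal/mol.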